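Which bonds are new and which are gone in the step `CC(C)([N+](=O)[O-])[C:2]#[CH:4].C[S:1][OH:5]>>CC(C)([N+](=O)[O-])/[CH:2]=[CH:4]/[S@@:1](C)=[O:5]`, and what stands at its reacting atoms? On the left, C2 and C4 are the two carbons of the triple bond in the terminal alkyne `[CH:4]#[C:2]C(C)(C)[N+](=O)[O-]`: C4 carries one hydrogen, and C2 carries a carbon that bears two methyl groups and a nitro group. The other reactant, `C[S:1][OH:5]`, is a sulfenic acid in which S1 carries a methyl group and O5, and O5 carries H5. The step drawn here, read from left to right, is a syn addition of a sulfenic acid to an alkyne over five centres, giving the vinyl sulfoxide. The product `C[S@@:1](=[O:5])/[CH:4]=[CH:2]/C(C)(C)[N+](=O)[O-]` is one molecule that holds every atom of both reactants. New on this side are C2-H5 and C4-S1, and O5-H5 is gone: H5 passes from O5 to C2, and S1 is bonded to C4, the terminal carbon. C2-C4, a triple bond in the alkyne, is drawn as a double bond here, and each of its carbons carries one hydrogen. S1 carries the methyl group, C4 and O5, and the sulfur-oxygen bond, single in the acid, is drawn double in the sulfoxide. As drawn, S1 and the carbon bearing the nitro group stand trans across the double bond. All energies are electronic energies in the gas phase; one set of geometries, optimised at B3LYP-D3(BJ)/def2-SVP, serves both levels; a reaction energy is the difference between the separate, relaxed molecules of the two sides. The reaction energy of this step is -28.5 kcal/mol at B3LYP-D3(BJ)/def2-SVP, -34.8 kcal/mol at B3LYP-D3(BJ)/def2-TZVP; that is a shift of -6.3 kcal/mol. For this class (289 counted steps), the same change of level shifts the reaction energy by -5.9 kcal/mol in the median, by -6.6 kcal/mol to -4.5 kcal/mol in eight of ten; among those counted, this step lies inside that span. With a further step of this class in hand, the reaction energy at B3LYP-D3(BJ)/def2-TZVP is estimated as the one at B3LYP-D3(BJ)/def2-SVP less 5.9 kcal/mol; 1.4 kcal/mol is the margin, as far as that span reaches from the median; the margin tells how well the one level can stand in for the other in this class, not how accurate either is. This step by the rule: -28.5 kcal/mol less 5.9 kcal/mol comes to -34.4 kcal/mol, against -34.8 kcal/mol at B3LYP-D3(BJ)/def2-TZVP; the difference, 0.4 kcal/mol, is inside the margin.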